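A: Take `CO[C@:4]1(C(C)(C)C)[CH:9]=[CH:8][C:1]1=O`: when its ring opens, which alkene comes with the lower barrier, the Z-alkene or the E-alkene?

B: Start with the drawing. What is in it?

A: A ring of four atoms, a carbonyl group in the ring, one ring double bond, and a ring carbon that carries a methoxy group and a tert-butyl group.

B: And the atoms that react?

A: C1 is the carbonyl carbon and C4 the carbon with the two groups. C8 and C9 are the ends of the double bond, with C8 joined to C1 and C9 joined to C4. One bond breaks, C1-C4. C9-C4 rises to a double bond, C1-C8 rises to a double bond, and C8-C9 drops to a single bond. The whole step, as drawn: `CO[C@:4]1(C(C)(C)C)[CH:9]=[CH:8][C:1]1=O>>CO/[C:4](C(C)(C)C)=[CH:9]\[CH:8]=[C:1]=O`.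

B: Does anything leave?

A: Nothing. The methoxy and tert-butyl groups stay on C4, the oxygen stays on C1, and C8 and C9 each keep their hydrogen. The product is an isomer of the reactant.

B: Then where is the fork, if the same bonds change on both sides?

A: At the C4-C9 double bond of the product. C4 is a stereocentre in the drawn ring, and that centre is gone in the open chain. One path ends at `CO/C(=C\C=C=O)C(C)(C)C`, the Z-alkene, and the other at `CO/C(=C/C=C=O)C(C)(C)C`, the E-alkene. Both products are open chains with a ketene end.

B: Two questions, then. How far apart are C1 and C4 when each path reaches its saddle point, and how high does each saddle point stand?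

A: Distance comes first. On the Z-alkene path the optimised structure has a C1-C4 distance of 2.10 Å at the Z-alkene transition state. The E-alkene path has a C1-C4 distance of 2.14 Å at the E-alkene transition state.

B: Now the energies. From what zero?

A: Both paths leave the same reactant. The setting, unless another is named: electronic energy, ωB97M-V/def2-TZVP//B3LYP-D3(BJ)/def2-SVP, the gas phase; a barrier is measured from the reactant at its lowest located minimum. In the calculation, from the Z-alkene path to the E-alkene path the barrier in electronic energy above the reactant at its lowest located minimum at ωB97M-V/def2-TZVP//B3LYP-D3(BJ)/def2-SVP in the gas phase goes down by 7.0 kcal/mol, from 36.4 kcal/mol to 29.4 kcal/mol.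

B: And the answer to the opening question?

A: The E-alkene path is favoured over the Z-alkene path, of the paths computed.

B: What sets the two saddle points apart? Take the breaking bond.

A: Side by side, C1-C4 at the Z-alkene transition state, 2.10 Å, is shorter than that bond at the E-alkene transition state, 2.14 Å.

B: And where does each saddle point stand between reactant and product?

A: A word on terms: by bond order is meant the Wiberg bond order in the IAO basis, at B3LYP-D3(BJ)/def2-SVP. The Z-alkene transition state is central. The E-alkene transition state is late.

B: What about the two products, set against the reactant?

A: The reaction energy in electronic energy between the reactant and the product, each at its lowest located minimum at ωB97M-V/def2-TZVP//B3LYP-D3(BJ)/def2-SVP in the gas phase on the Z-alkene path, -2.2 kcal/mol, is lower than that on the E-alkene path, 0.2 kcal/mol.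

B: And how do the two barriers look at the level of the geometries?

A: The barrier in electronic energy above the reactant at its lowest located minimum at B3LYP-D3(BJ)/def2-SVP in the gas phase on the E-alkene path, 25.2 kcal/mol, is lower than that on the Z-alkene path, 31.9 kcal/mol.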